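At the reactant end of the path stand two molecules. One of them, `C[N-:9][N+:3]#[C:6]C(C)=O`, is built on a chain of three atoms: C6 carries the acetyl group and is drawn with a triple bond to N3, N3 bears a formal positive charge and is joined to N9, and N9 bears the formal negative charge and a methyl group. The other, `[CH2:4]=[N:8]CC#N`, has a double bond between N8 and the methylene end C4, and N8 carries the cyanomethyl group. With labels on the reacting atoms, the reaction as drawn is `CC(=O)[C:6]#[N+:3][N-:9]C.N#CC[N:8]=[CH2:4]>>CC(=O)[C:6]1=[N:3][N:9](C)[CH2:4][N:8]1CC#N`.

The step drawn here, read from left to right, is a 1,3-dipolar cycloaddition of a nitrile imine to an imine.

The drawing names the new connections. Two bonds form, C6-N8 and N9-C4, and they close a ring of five atoms: C6, N3, N9, C4 and N8. N8-C4 drops to a single bond, and C6-N3 is drawn as a double bond in the product, `CC(=O)[C:6]1=[N:3][N:9](C)[CH2:4][N:8]1CC#N`. C4 ends up between N9 and N8, the methyl group stays on N9, the cyanomethyl group stays on N8, and the acetyl group stays on C6. The product as drawn carries no formal charge.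

The discussion here keeps to this one step and to the path computed for it. What follows is electronic energy at B3LYP-D3(BJ)/def2-SVP in the gas phase wherever nothing else is named, with each barrier counted from the complex of the two partners. Bond orders are Wiberg bond orders in the IAO basis. With the structures read, the open matters concern the path itself.

Where does the transition state lie? On the computed path, the transition state lies at 30% of the stretch of the path in which the bonds change. The pairs to look at there are C6 with N8 and N9 with C4. In the calculation, 30% into the stretch of the path in which the bonds change, the electronic energy at B3LYP-D3(BJ)/def2-SVP in the gas phase stands at 6.8 kcal/mol above the complex of the two partners; C6-N8 is 2.18 Å long (bond order 0.25), N9-C4 is 2.36 Å long (0.21).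

How high is the barrier for the step? The calculation gives a barrier of 6.8 kcal/mol in electronic energy above the complex of the two partners at B3LYP-D3(BJ)/def2-SVP in the gas phase. Beside it stands a barrier of 9.4 kcal/mol in electronic energy above the complex of the two partners at ωB97M-V/def2-TZVP//B3LYP-D3(BJ)/def2-SVP in the gas phase.

How far have the bond changes come at the transition state? Judged by how far the bond changes have come at the transition state, 22% on average (under 40% early, over 60% late), the transition state is early; the per cent of the stretch says where it lies on the way, which is another measure. Along the path the bonds change in one stage.

The same two pairs, C6 with N8 and N9 with C4, are the ones to read at a second point of the path. 76% into the stretch of the path in which the bonds change, the electronic energy at B3LYP-D3(BJ)/def2-SVP in the gas phase stands at 22.1 kcal/mol below the complex of the two partners; C6-N8 is 1.49 Å long (bond order 0.94), N9-C4 is 1.87 Å long (0.69). At 76% of that stretch the path is not yet at its end: the energy there lies 24.2 kcal/mol above the minimum at the product end of the path. The step comes out with a -46.3 kcal/mol reaction energy in electronic energy between the minima at the two ends of the path at B3LYP-D3(BJ)/def2-SVP in the gas phase.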